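Take this drawing, `N#CC[N:9]=[N+:8]=[N-:2].COC[C:7]#[CH:6]>>COC[c:7]1[n:2][n:8][n:9](CC#N)[cH:6]1`, and name the bonds you have to make: N9-C6 and N2-C7.

As drawn, from left to right, this step is a 1,3-dipolar cycloaddition of an azide to an alkyne.

What stands on the left? First comes the azide `N#CC[N:9]=[N+:8]=[N-:2]`, a chain of three nitrogens, N9, N8 and N2, with a formal positive charge on N8 and a formal negative charge on N2. N9 also carries a methylene group, and that methylene carries the cyano group. The other reactant, `[CH:6]#[C:7]COC`, has the triple bond C6-C7. C6 ends the chain and bears one hydrogen, while C7 bears a methylene group tied to the methoxy oxygen.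

What stands on the right? You find one molecule, `COC[c:7]1[cH:6][n:9](CC#N)[n:8][n:2]1`, a triazole with a five-membered ring and no formal charges. Its ring runs C7, N2, N8, N9, C6 and back to C7. Across the new bond N9-C6, the nitrogen bears the cyanomethyl group and the carbon bears its hydrogen. Across the new bond N2-C7, the carbon bears the methoxymethyl group and the nitrogen bears no substituent.

And what has to break? No pair of bonded atoms comes apart. C6-C7, a triple bond on the left, is a ring bond on the right, and N8-N2 and N8-N9, double bonds on the left, are ring bonds as well.

Reaction energies are differences between the separate, relaxed molecules of the two sides; the energies are electronic, in the gas phase; the two levels differ in how the energy is computed, not in the structures: the geometries are those of B3LYP-D3(BJ)/def2-SVP. The reaction energy of this step is -70.4 kcal/mol at B3LYP/def2-SVP, -75.8 kcal/mol at B3LYP-D3(BJ)/def2-SVP, a shift of -5.4 kcal/mol. For this class (427 counted steps), the median shift is -6.7 kcal/mol and eight of ten fall between -8.2 kcal/mol and -5.3 kcal/mol; this step is among those counted and lies inside that span. Given a further step of the class, take 6.7 kcal/mol off its reaction energy at B3LYP/def2-SVP to estimate the one at B3LYP-D3(BJ)/def2-SVP; 1.5 kcal/mol is the margin, as far as that span reaches from the median; such a margin covers the move from one level to the other and says nothing of the error left at the second. For this step the rule yields -70.4 kcal/mol less 6.7 kcal/mol, that is -77.1 kcal/mol; the calculation at B3LYP-D3(BJ)/def2-SVP has -75.8 kcal/mol; the difference, 1.3 kcal/mol, is inside the margin.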